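`c1c(-c2cc3c(cc2)cccc3)[nH]c(c([C@:2]2(OC(=O)NC2=O)[CH:4]2[CH2:1][CH2:7][CH2:3][CH2:6][CH2:5]2)c1)=O`

We begin at the saturated ring, C4-C1-C7-C3-C6-C5, and we put the whole molecule on the board around it: `c1c(-c2cc3c(cc2)cccc3)[nH]c(c([C@:2]2(OC(=O)NC2=O)[CH:4]2[CH2:1][CH2:7][CH2:3][CH2:6][CH2:5]2)c1)=O`.

No bond forms or breaks: this is a cyclohexane ring passing out of its chair.

Let us walk around these atoms. C4 is the one ring atom with a carbon substituent, and its neighbours in the ring are C1 and C5. C3 sits opposite C4, flanked by C7 and C6, and the five atoms other than C4 are all methylene groups. That gives us two sides, C1-C7 and C5-C6, joining the ends C4 and C3.

Outside the ring, C4 is bonded to C2, a carbon with four different groups. C2 belongs to a five-membered ring that also holds an oxygen, a nitrogen and two carbonyl groups. C2 also carries a pyridone ring, whose carbonyl stands on the neighbouring ring atom, and a naphthyl group hangs from the far side of that pyridone. All of this sits on C2, one bond outside the moving ring.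

The source of both energies and geometries is a neural network potential named OrbMol v2.

The drawing leaves several things open, and we list them as questions. Which way does C2 point from C4 in the starting chair? What form does the ring reach at the next minimum, and how deep does the pucker go? What does the passage cost, each way? Does the walk arrive at the other chair?

The potential imitates ωB97M-V/def2-TZVPD.

We take the shapes first. The chair is the one in which C2 on C4 is equatorial. From the chair the ring moves to a twist-boat. The ring's puckering amplitude moves from 0.59 Å through 0.62 Å in the transition structure to 0.81 Å.

The zero is the starting form, in gas-phase electronic energy, except where stated.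

Leaving the chair, the ring crosses a saddle point 11.0 kcal/mol above the start in electronic energy, and we write beside it a free energy barrier of 10.9 kcal/mol at 298 K (low modes after Grimme).

The path started from a single initial conformer.

Now we stand in the twist-boat. The second minimum sits 5.6 kcal/mol above the first in electronic energy. In free energy at 298 K the end lies at 5.5 kcal/mol against the start. We add to the board a barrier of 5.4 kcal/mol in electronic energy for the way back.

The opposite chair lies beyond this step and was left out.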